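The question is how high the barrier of this step stands, how long the two forming bonds are at the transition state, and where along the path that transition state lies.

The forecaster judged at first sight that the alkyne was unactivated, with only a methyl group and a hydroxymethyl group on its two carbons. The step drawn here, read from left to right, is a 1,3-dipolar cycloaddition of an azide to an alkyne. Partner A is `[N-:2]=[N+:5]=[N:9]c1ccc(F)cc1`, which bears N2, N5 and N9, and partner B is `C[C:7]#[C:4]CO`, which bears C4 and C7.

The structures give the following frame. In partner A the chain of three nitrogens runs from N9, which is bonded to the fluorophenyl ring, through N5, with its formal positive charge, to the terminal N2, with its formal negative charge. The fluorine stands para to N9 on the ring. In partner B a triple bond joins C4 and C7, the methyl group stands on C7, and the hydroxymethyl group stands on C4. The two new bonds are N9-C4 and N2-C7. The product holds a five-membered ring of three nitrogens and two carbons.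

The forecaster judged that the fluorine would only mildly perturb the azide. It reasoned that an uncatalysed addition of these two partners should be slow and should need heat, and it inferred its figure for the barrier from that slowness.

For the lengths, the forecaster reasoned that N2 would carry the larger negative charge (a mistake, since the substituted nitrogen, N9, is the more negative despite the formal charges) and would be the more accessible end of the azide. It expected C7 to be easier to reach than C4, given the small methyl group on C7. N2-C7 should therefore be the shorter distance at the transition state, and N9-C4, at the substituted nitrogen, should trail it.

For the position of the transition state, the forecaster pictured both distances still above bonding range and the two fragments already bent toward each other. It assumed that a large exothermicity would pull the saddle point toward the reactants. Even so, it concluded that the transition state should sit roughly midway and should be central.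

Geometry comes first. The computed saddle point has a single imaginary frequency of 389i cm-1. Of the two new bonds, the optimised structure has N2-C7 at 2.12 Å at the transition state. The forecast of 2.20 Å for N2-C7 is 0.08 Å longer than the calculated value and counts as a hit. The other new bond stands at N9-C4 at 2.26 Å. The forecast of 2.32 Å for N9-C4 is 0.06 Å longer than the calculated value and counts as a hit. The motion over the saddle point involves both bonds. N2-C7 makes up 70% of the stretching of the two forming bonds in the imaginary mode, and N9-C4 makes up 30% of the stretching of the two forming bonds in the imaginary mode. The path ends with the ring closed, with N2-C7 at 1.36 Å at the product end of the path and N9-C4 at 1.38 Å.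

Next comes the look of the transition state. The bond orders are of Wiberg's kind, in the IAO basis and the charges are IAO charges, at B3LYP-D3(BJ)/def2-SVP. The two new bonds show N2-C7 with a bond order of 0.32 at the transition state and N9-C4 with a bond order of 0.24. Inside the partners, the saddle point has N5-N2 with a bond order of 2.09 and C4-C7 with a bond order of 2.45. N2-C7 has covered 24% of the way to its product bond order, and N9-C4 has covered 20% of the way to its product bond order. On average the two forming bonds stand at 22% of their change in bond order, with a synchronicity of 0.91 at the transition state. N2-C7 and N9-C4 are about equally far along at the transition state. The blind forecast that the transition state would be central does not hold: the saddle point is early.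

The energies remain. What follows is free energy (low modes after Grimme, 1 M) at ωB97M-V/def2-TZVP on geometries from B3LYP-D3(BJ)/def2-SVP in the gas phase wherever nothing else is named, with each barrier counted from the complex of the two partners. Among the frontier orbitals, partner A brings the HOMO of partner A at -6.4 eV at B3LYP-D3(BJ)/def2-SVP and the LUMO of partner A at -1.2 eV at B3LYP-D3(BJ)/def2-SVP. Partner B brings the HOMO of partner B at -7.0 eV at B3LYP-D3(BJ)/def2-SVP and the LUMO of partner B at 0.7 eV at B3LYP-D3(BJ)/def2-SVP. Pairing the orbitals across the two partners, the gap from the HOMO of partner A to the LUMO of partner B at B3LYP-D3(BJ)/def2-SVP, 7.1 eV, is larger than the gap from the HOMO of partner B to the LUMO of partner A at B3LYP-D3(BJ)/def2-SVP, 5.8 eV. Charge also moves between the partners. Partner B has given up 0.07 e of charge at the transition state, and partner A has taken up 0.07 e of charge at the transition state.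

For the whole step the calculation has a reaction energy in free energy (low modes after Grimme, 1 M) between the minima at the two ends of the path at ωB97M-V/def2-TZVP//B3LYP-D3(BJ)/def2-SVP in the gas phase that comes to -59.7 kcal/mol. Two continuum media come next. Going from the gas phase to the SMD (solvation model based on density) continuum model of acetonitrile at B3LYP-D3(BJ)/def2-SVP, in electronic energy, moves the barrier, counted from the complex of the two partners, by 0.7 kcal/mol, which counts as about the same. Going from the gas phase to the SMD (solvation model based on density) continuum model of toluene at B3LYP-D3(BJ)/def2-SVP, in electronic energy, moves the barrier, counted from the complex of the two partners, by 0.4 kcal/mol, which counts as about the same.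

The height of the barrier comes last. Keeping the structures of the saddle point and of the minima on both sides as B3LYP-D3(BJ)/def2-SVP gave them, the barrier in free energy (low modes after Grimme, 1 M) above the complex of the two partners in the gas phase is 23.1 kcal/mol at B3LYP-D3(BJ)/def2-SVP, 24.4 kcal/mol at B3LYP-D3(BJ)/def2-TZVP, 26.3 kcal/mol at M06-2X/6-31G(d), 29.0 kcal/mol at M06-2X/def2-TZVP and 26.6 kcal/mol at ωB97M-V/def2-TZVP. The blind forecast of 27.0 kcal/mol for the barrier in free energy (low modes after Grimme, 1 M) above the complex of the two partners at ωB97M-V/def2-TZVP//B3LYP-D3(BJ)/def2-SVP in the gas phase lies 0.4 kcal/mol over the calculated value and counts as a hit.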